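The bonds to be made and broken stand in the labelled reaction `C[N+:3](C)([CH2-:2])[CH2:6][CH2:7]C(F)(F)F>>C[N:3](C)[CH3:2].FC(F)(F)[CH:7]=[CH2:6]`: H7-C2 forms, while H7-C7 and C6-N3 break. As drawn, from left to right, this step is an alpha',beta elimination of a free ammonium ylide over five centres, the ylide carbon taking the beta hydrogen, giving an alkene and a tertiary amine. The reactant, `C[N+:3](C)([CH2-:2])[CH2:6][CH2:7]C(F)(F)F`, is one neutral molecule with two formal charges on adjacent atoms: N3 carries the positive charge and C2, a methylene carbon, the negative one. N3 is bonded to four carbons, namely C2, C6 and two methyl groups. C6 is a methylene carbon in a two-carbon chain that ends at C7, and C7 bears two hydrogens, one of them H7, and the trifluoromethyl group. The five centres are C2, N3, C6, C7 and H7, with C2 and C6 both attached to N3 and H7 attached to C7. The products are two neutral molecules. In `C[N:3](C)[CH3:2]`, C2 is a methyl carbon bearing the former H7, and N3 is an uncharged tertiary nitrogen with three methyl groups. In `[CH2:6]=[CH:7]C(F)(F)F`, C7-C6 rises to a double bond, with C6 a terminal methylene end and C7 bearing one hydrogen and the trifluoromethyl group. In the steps of this class one molecule passes through the saddle point; either barrier is a height above the reactant at its lowest located minimum; energies, harmonic frequencies and geometries are from B3LYP-D3(BJ)/def2-SVP, the gas ideal, 1 atm, 298.15 K. From electronic to Gibbs free energy a barrier adds three changes: zero-point energy, thermal enthalpy, and entropy times minus the temperature. This step's barrier goes from 2.4 kcal/mol in electronic energy to 0.9 kcal/mol in free energy: by -1.5 kcal/mol. The class is counted over 35 steps: their median correction is -2.9 kcal/mol, and four in five of them fall between -4.2 kcal/mol and -1.5 kcal/mol; the step told here lies at the upper end of that range. Take 2.9 kcal/mol off a further step's electronic barrier to estimate its barrier in free energy; of the class's counted steps at least four in five lay within the margin, 1.4 kcal/mol. What the median correction gives here, -0.5 kcal/mol, misses the computed 0.9 kcal/mol by 1.4 kcal/mol: inside the margin.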